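`C=C(C)/[C:2](N)=[N:8]\[C:5](=O)[NH2:1]`

C2-N1 has to be made and C5-N1 has to be broken in this reaction: `C=C(C)/[C:2](N)=[N:8]\[C:5](=O)[NH2:1]>>C=C(C)[C:2](N)([N:8]=[C:5]=O)[NH2:1]`.

The steps of one class all share one pattern of changing bonds between the same elements; in this step a carbon-nitrogen bond forms, a carbon-nitrogen bond breaks, a carbon-nitrogen single bond becomes a double bond and a carbon-nitrogen double bond becomes a single bond; the members are steps that start from one molecule, taken from a public data set and computed anew. In the steps of one class the same bonds change and the same ones share an atom; the members have at most 10 non-hydrogen atoms.

What is the starting molecule? It is an amidine with a carbamoyl group on its imine nitrogen. C2 bears an isopropenyl group and an amino group, and it is double-bonded to N8. N8 carries C5, which bears the carbonyl oxygen and the amino nitrogen N1.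

What becomes of N1? C2-N1 forms and C5-N1 breaks, so the amino group N1 is bonded to C2 in the product and C5 has lost it.

What becomes of the two bonds to N8? C2-N8 drops to a single bond, and C5-N8 rises to a double bond.

Which atoms make up the saddle point's ring? C2, N1, C5 and N8 form a ring of four atoms there.

What is new in the product? It is an isocyanate: N8 is double-bonded to C5, and C5 now bears N8 and the oxygen alone. C2 now carries two amino groups, the isopropenyl group and N8.

Both barriers count from the minimum at the reactant end of the path, at B3LYP-D3(BJ)/def2-SVP in the gas phase, with geometries and harmonic frequencies of that level; in this class one molecule passes through the saddle point.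

The zero-point energy is the vibrational energy left at absolute zero; the saddle point's share less the starting point's is added to the electronic barrier.

In electronic energy the barrier is 45.0 kcal/mol, with zero-point energy 43.7 kcal/mol: this step's correction comes to -1.3 kcal/mol.

The class is counted over 99 steps: their median correction is -1.6 kcal/mol, and four in five of them fall between -2.5 kcal/mol and -0.8 kcal/mol; the step told here lies inside that range.

Taking 1.6 kcal/mol off the electronic barrier of each of these steps gave the one with zero-point energy to within 0.9 kcal/mol in at least four cases in five: the margin to keep.

Tried on this step: 45.0 kcal/mol with 1.6 kcal/mol taken off comes to 43.4 kcal/mol; the calculation gives 43.7 kcal/mol: 0.3 kcal/mol off, inside the margin.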